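I start from the drawn step: `CN1[CH2:8][C:4](c2ccc([N+](=O)[O-])cc2)=[C:1](C)[CH2:7]1>>Cn1[cH:8][c:4](-c2ccc([N+](=O)[O-])cc2)[c:1](C)[cH:7]1.[H][H]`. The ring has five atoms: the nitrogen, C8, C4, C1 and C7. A methyl group stands on the nitrogen. C4 carries a phenyl ring with a nitro group at its para position, and C1 carries a methyl group. C4 and C1 share the double bond. C8 and C7 are both bonded to the nitrogen, and each carries two hydrogens. H8 is one of those on C8, and H7 is one of those on C7.

As drawn, from left to right, this step is a loss of dihydrogen from a five-membered ring (a 1,4-elimination across the ring).

I list the changes. C8-H8 breaks. C7-H7 breaks. H8-H7 forms. In the drawn product, C4-C1 drops to a single bond, while C8-C4 and C1-C7 each rise to a double bond.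

Now my questions. How high is the saddle point of this step? How far does that number differ from level to level? What reaction energy goes with it at each level? I fix the structures next. The saddle point and the minima on both sides come from an optimisation at B3LYP-D3(BJ)/def2-SVP in gas phase. Every other level is a single point on those structures.

The level is B3LYP-D3(BJ)/def2-SVP in the gas phase and the energies are given in electronic energy, unless something else is named; a barrier is counted from the reactant at its lowest located minimum. For the saddle point, the calculation gives a barrier of 45.3 kcal/mol in electronic energy above the reactant at its lowest located minimum at B3LYP-D3(BJ)/def2-SVP in the gas phase.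

I go through the single points in turn. I begin with the two levels free of the dispersion term. One of them yields a barrier of 49.6 kcal/mol in electronic energy above the reactant at its lowest located minimum at B3LYP/6-31G(d)//B3LYP-D3(BJ)/def2-SVP in the gas phase. The other yields a barrier of 46.9 kcal/mol in electronic energy above the reactant at its lowest located minimum at B3LYP/def2-SVP//B3LYP-D3(BJ)/def2-SVP in the gas phase. Then the geometry's own functional with another basis set brings a barrier of 46.2 kcal/mol in electronic energy above the reactant at its lowest located minimum at B3LYP-D3(BJ)/def2-TZVP//B3LYP-D3(BJ)/def2-SVP in the gas phase. Two levels with a different functional remain. The first shows a barrier of 48.7 kcal/mol in electronic energy above the reactant at its lowest located minimum at ωB97X-D/def2-SVP//B3LYP-D3(BJ)/def2-SVP in the gas phase. The second shows a barrier of 49.5 kcal/mol in electronic energy above the reactant at its lowest located minimum at ωB97X-D/6-311+G(d,p)//B3LYP-D3(BJ)/def2-SVP in the gas phase.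

Now the two sides of the step, taken as separate molecules. I write down a reaction energy of 5.0 kcal/mol in electronic energy between the separate, relaxed molecules of the two sides at B3LYP-D3(BJ)/def2-SVP in the gas phase. Beside it I place a reaction energy of 4.9 kcal/mol in electronic energy between the separate, relaxed molecules of the two sides at B3LYP/6-31G(d)//B3LYP-D3(BJ)/def2-SVP in the gas phase. Next comes a reaction energy of 3.0 kcal/mol in electronic energy between the separate, relaxed molecules of the two sides at B3LYP/def2-SVP//B3LYP-D3(BJ)/def2-SVP in the gas phase. The list goes on with a reaction energy of 4.1 kcal/mol in electronic energy between the separate, relaxed molecules of the two sides at B3LYP-D3(BJ)/def2-TZVP//B3LYP-D3(BJ)/def2-SVP in the gas phase. Then I note a reaction energy of 7.9 kcal/mol in electronic energy between the separate, relaxed molecules of the two sides at ωB97X-D/def2-SVP//B3LYP-D3(BJ)/def2-SVP in the gas phase. It closes with a reaction energy of 8.8 kcal/mol in electronic energy between the separate, relaxed molecules of the two sides at ωB97X-D/6-311+G(d,p)//B3LYP-D3(BJ)/def2-SVP in the gas phase.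

What remains is the distance of each barrier from the geometry's own level, in the same order. Going from B3LYP-D3(BJ)/def2-SVP to B3LYP/6-31G(d)//B3LYP-D3(BJ)/def2-SVP, in electronic energy in the gas phase, raises the barrier, counted from the reactant at its lowest located minimum, by 4.3 kcal/mol. The dispersion term gets its own line: at B3LYP-D3(BJ)/def2-SVP, in electronic energy, the D3(BJ) dispersion term lowers the barrier, counted from the reactant at its lowest located minimum, by 1.5 kcal/mol. Next, going from B3LYP-D3(BJ)/def2-SVP to B3LYP-D3(BJ)/def2-TZVP//B3LYP-D3(BJ)/def2-SVP, in electronic energy in the gas phase, moves the barrier, counted from the reactant at its lowest located minimum, by 0.8 kcal/mol, which counts as about the same. Then, going from B3LYP-D3(BJ)/def2-SVP to ωB97X-D/def2-SVP//B3LYP-D3(BJ)/def2-SVP, in electronic energy in the gas phase, raises the barrier, counted from the reactant at its lowest located minimum, by 3.4 kcal/mol. Finally, going from B3LYP-D3(BJ)/def2-SVP to ωB97X-D/6-311+G(d,p)//B3LYP-D3(BJ)/def2-SVP, in electronic energy in the gas phase, raises the barrier, counted from the reactant at its lowest located minimum, by 4.2 kcal/mol.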